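`C[Si](C)(C)[C:6]1=[CH:3][C@@H:9]2[O:10][C:2](=O)[C@H:1]1[CH:7]=[C:11]2Br`

Two bridgehead carbons, C1 and C9, hold the reactant together, and three bridges of two atoms each run between them: C6 and C3, C7 and C11, C2 and O10. C9 carries a hydrogen and the ring oxygen O10, and its neighbour C11 carries the bromine. C1 carries a hydrogen and the carbonyl carbon C2, and its neighbour C6 carries the trimethylsilyl group. C2 and O10 make up the ester group of the third bridge, with a second oxygen double-bonded to C2. C6-C3 and C7-C11 are the two ring double bonds.

The step as drawn is `C[Si](C)(C)[C:6]1=[CH:3][C@@H:9]2[O:10][C:2](=O)[C@H:1]1[CH:7]=[C:11]2Br>>C[Si](C)(C)[c:6]1[cH:3][cH:9][c:11](Br)[cH:7][cH:1]1.O=[C:2]=[O:10]`. The step drawn here, read from left to right, is a retro-Diels-Alder loss of carbon dioxide from the bicyclic adduct of a 2-pyrone and an alkyne.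

Read from the drawing, two bonds break, C1-C2 and C9-O10. C2 and O10 leave with the carbonyl oxygen as carbon dioxide, and O10-C2 gains double-bond character. The other six ring carbons, C6, C3, C9, C11, C7 and C1, make up one benzene ring, with the bromine on C11 and the trimethylsilyl group on C6 at opposite corners of that ring.

Now to the path itself, from the reactant end. Energies are given in electronic energy at B3LYP-D3(BJ)/def2-SVP in the gas phase, unless something else is named, and a barrier is counted from the minimum at the reactant end of the path. The charges are IAO charges and the bond orders are of Wiberg's kind, in the IAO basis. The two bonds to watch are C1-C2 and C9-O10. In the calculation, 2% into the stretch of the path in which the bonds change, the electronic energy at B3LYP-D3(BJ)/def2-SVP in the gas phase stands at 4.5 kcal/mol above the minimum at the reactant end of the path; C1-C2 is 1.56 Å long (bond order 0.88), C9-O10 is 1.58 Å long (0.82).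

Where does the transition state lie? The transition state comes at 36% of the stretch of the path in which the bonds change. How long are C1-C2 and C9-O10 at that point? 36% into the stretch of the path in which the bonds change, the electronic energy at B3LYP-D3(BJ)/def2-SVP in the gas phase stands at 15.3 kcal/mol above the minimum at the reactant end of the path; C1-C2 is 1.74 Å long (bond order 0.66), C9-O10 is 1.94 Å long (0.44).

How high is the transition state? The calculation finds a 15.3 kcal/mol barrier in electronic energy above the minimum at the reactant end of the path at B3LYP-D3(BJ)/def2-SVP in the gas phase. Beside it stands a 20.4 kcal/mol barrier in electronic energy above the minimum at the reactant end of the path at ωB97M-V/def2-TZVP//B3LYP-D3(BJ)/def2-SVP in the gas phase.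

How far have the bond changes come at the transition state? Judged by how far the bond changes have come at the transition state, 39% on average (under 40% early, over 60% late), the transition state is early; the per cent of the stretch says where it lies on the way, which is another measure.

Do C1-C2 and C9-O10 change together or one after the other? Along the path C1-C2 lags behind C9-O10. For the carbon-oxygen bond, C9-O10 reaches half of its change at 35% of the stretch of the path in which the bonds change. For the carbon-carbon bond, C1-C2 reaches half of its change at 51% of that stretch. The path runs in one stage.

Once more the atoms to look at are C1, C2, C9 and O10. 77% into the stretch of the path in which the bonds change, the electronic energy at B3LYP-D3(BJ)/def2-SVP in the gas phase stands at 7.7 kcal/mol below the minimum at the reactant end of the path; C1-C2 is 2.14 Å long (bond order 0.19), C9-O10 is 2.25 Å long (0.06).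

At 77% of that stretch the path is not yet at its end: the energy there lies 43.2 kcal/mol above the minimum at the product end of the path. The step has a reaction energy in electronic energy between the minima at the two ends of the path at B3LYP-D3(BJ)/def2-SVP in the gas phase that comes to -50.9 kcal/mol.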